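Student: Where along its path does the saddle point of this step lie, and how does that stand among the steps of its class?

Tutor: Begin with the groups that sit on the reacting atoms, in the reaction as drawn: `CC(=O)c1ccc([C@:2]2(C)[CH2:4][C:8](=O)[O:5]2)cc1>>CC(=O)c1ccc([C:2](C)=[O:5])cc1.O=[C:8]=[CH2:4]`. The step drawn here, read from left to right, is a [2+2] cycloreversion of a beta-lactone to a ketene and a carbonyl compound.

Take the reactant atom by atom. It contains a four-membered ring. Walking round that ring you meet C2, C4, C8 and O5, and O5 is bonded back to C2.

C2 carries no hydrogen. Besides its two ring bonds, to C4 and to O5, it bears a methyl group and a benzene ring, and it is drawn as a stereocentre with a defined configuration. That benzene ring has an acetyl group at the para position, and this acetyl group is the same on both sides of the arrow. C4 is a methylene carbon with two hydrogens, and its other two bonds go to C2 and C8. C8 is a carbonyl carbon: it carries a doubly bonded oxygen outside the ring, and its other two bonds go to C4 and O5. O5 has no substituent of its own and stands between C8 and C2.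

Now read across the arrow. Two bonds break: C4-C2 and O5-C8. These two ring bonds share no atom. The other two ring bonds stay, and each of them changes its order: C4-C8 rises to a double bond, and C2-O5 rises to a double bond.

The piece holding C2 and O5 leaves as the carbonyl compound `CC(=O)c1ccc([C:2](C)=[O:5])cc1`. In it C2 is a ketone carbon that keeps its methyl group and its benzene ring, and it is no longer a stereocentre, so the benzene ring now bears two acetyl groups para to one another. The piece holding C4 and C8 leaves as the ketene `[CH2:4]=[C:8]=O`. In it C4 keeps both hydrogens as a methylene end, and C8 keeps its oxygen. One molecule stands on the left of the arrow, and two stand on the right.

Counted from the minimum at the reactant end of the path, the energies are electronic, at B3LYP-D3(BJ)/def2-SVP in the gas phase; how far a bond has come is measured by the share made of its change in Wiberg bond order from end to end of the path. The step has a barrier of 47.4 kcal/mol and a reaction energy of +20.1 kcal/mol. At the saddle point C4-C2 measures 2.43 Å (bond order 0.28) and O5-C8 measures 1.60 Å (bond order 0.62). The 143 steps of its class, computed alike, have a median of 62% for how far the two breaking bonds have come at the saddle point, and eight of ten lie between 55% and 68%; here it is 56% on the mean: this step lies at the lower edge of that span, within a point of its end. Cut in two at their median reaction energy, +25.4 kcal/mol, these steps part so: the less uphill half has its saddle points at a median of 57%, the other half at 65%: in this class the bonds have come less far at the saddle points of the less uphill steps; this step is of the less uphill half. Three classes, computed alike and ordered by their median reaction energies, each with that median and, behind it, the median of how far the bonds have come at its saddle points: 65 steps of the kind a loss of carbon dioxide from a dioxazolone to an isocyanate (the Lossen type): -46.0 kcal/mol, 45%; 614 steps of the kind a hetero-Diels-Alder reaction of a diene with a heterodienophile: -15.4 kcal/mol, 43%; this step's own class, 143 steps: +25.4 kcal/mol, 62%. Eight of ten or more of the steps of this step's class keep within 7 points of its median; allow for as much on a next step of the class; less far the less uphill that next step is. With the geometries unchanged, a better level, ωB97M-V/def2-TZVP, gives this step a barrier of 54.5 kcal/mol.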